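The bonds to be made and broken are read off the labelled reaction `C/[C:9](=[CH:1]/[C:4](c1ccccn1)=[O:2])[O:7][SiH:3](C)C>>C[C:9](/[CH:1]=[C:4](/c1ccccn1)[O:2][SiH:3](C)C)=[O:7]`. The step drawn here, read from left to right, is a 1,5-shift of a silyl group between the two oxygens of a silyl enol ether of a 1,3-dicarbonyl compound. Two bonds to silicon are at stake: O2-Si3 forms and O7-Si3 breaks. In the reactant, Si3 is bonded to O7 and bears one hydrogen and two methyl groups. O7 stands on C9, which also carries a methyl group and is doubly bonded to C1. C1 bears one hydrogen and is joined by a single bond to C4. C4 is a carbonyl carbon: it is doubly bonded to O2 and carries a pyridine ring, attached through the ring carbon next to the ring nitrogen. O2 has no bond to silicon here. The C1-C9 double bond is drawn with O7 and C4 on the same side, and the methyl group on C9 lies across that double bond from C4. Four further bonds lie along the chain from O2 to O7: C4-C1 rises to a double bond, C9-O7 rises to a double bond, O2-C4 drops to a single bond and C1-C9 drops to a single bond. No bond within the pyridine ring changes, and none to a methyl group. The product carries Si3 on O2, with its hydrogen and two methyl groups in place. C9 is now a ketone carbon bearing its methyl group, and C4 holds O2 and the pyridine ring, with O2 and C9 on the same side of the new C4-C1 double bond. Gas phase, electronic energies, barriers from the reactant at its lowest located minimum; the geometries come from B3LYP-D3(BJ)/def2-SVP. This step's barrier is 6.9 kcal/mol at B3LYP-D3(BJ)/def2-SVP and 6.5 kcal/mol at ωB97M-V/def2-TZVP: it moves by -0.4 kcal/mol. Over 96 steps of the class, computed alike, that change has a median of +0.1 kcal/mol; its middle eight tenths run from -0.4 kcal/mol to +0.6 kcal/mol: this step lies at the lower edge of that span. A small median move, +0.1 kcal/mol: what counts on a next step of this class computed alike is the allowance, 0.5 kcal/mol around the barrier at B3LYP-D3(BJ)/def2-SVP with the median added: it held in eight of ten or more of these steps. On this step itself 6.9 kcal/mol with the median added gives 7.0 kcal/mol, 0.5 kcal/mol from the 6.5 kcal/mol at ωB97M-V/def2-TZVP: within that allowance; with nothing added the two barriers lie 0.4 kcal/mol apart; this step is one of the 96 steps counted.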